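On seeing `C[C:3](C)(C)[C:8](=[O:2])[C:6](=O)NN`, the forecaster thought of a shift of the tert-butyl carbon from one carbonyl carbon to the next, with carbon monoxide leaving in the same step. The drawn structures say what must happen. C3 carries three methyl groups and is bonded to the ketone carbon C8. C8 carries O2 and is bonded to C6, the carbonyl carbon that holds the hydrazide nitrogen. On the way to `C[C:3](C)(C)[C:6](=O)NN` and `[C-:8]#[O+:2]`, C3-C8 breaks, C8-C6 breaks and C3-C6 forms, and the three carbons make up a ring of three atoms at the transition state.

The forecaster reasoned that the three methyl groups would steady any positive charge building on C3 while it bridges, and that this should ease the migration. It reasoned that the nitrogen next to C6 would feed electron density into that carbonyl, so C6 should be a poorer landing place for C3. The forecaster argued that two strong carbon-carbon bonds would have to give way at once, with only a weak partial bond to C6 expected in return, and that the climb should reflect that cost. For the geometry, the forecaster pictured C3 bridging C8 and C6 about evenly, with the new bond expected to be only slightly the longer of the two. Since breaking and making would then be in balance, the forecaster judged that the transition state would be central.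

Now to the optimised saddle point, which has a single imaginary frequency of 350i cm-1. The bond that C3 gives up comes out as a C3-C8 distance of 2.36 Å at the transition state, against a C3-C8 distance of 1.53 Å at the reactant end of the path. On that stretch: the blind forecast of 1.95 Å for C3-C8 at the transition state was 0.41 Å too short. For the new bond, the structure has a C3-C6 distance of 2.14 Å, on its way to a C3-C6 distance of 1.54 Å at the product end of the path. The blind forecast of 2.05 Å for C3-C6 at the transition state was 0.09 Å too short, which counts as a hit. But the guess that the new bond would be slightly the longer of the two does not hold: C3-C6 is shorter than C3-C8 at the transition state. Between the two carbonyl carbons, the calculation finds a C8-C6 distance of 1.46 Å, beside a C8-C6 distance of 1.55 Å at the reactant end of the path.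

The height of the climb is the next question. A word on conventions: unless something else is named, an energy here is an electronic energy at M06-2X/def2-TZVP on geometries from B3LYP-D3(BJ)/def2-SVP in the gas phase, and a barrier is counted from the minimum at the reactant end of the path. Across the three methods, the barrier in electronic energy above the minimum at the reactant end of the path in the gas phase, always with the saddle point and the minima on both sides as optimised at B3LYP-D3(BJ)/def2-SVP, comes to 77.2 kcal/mol at B3LYP-D3(BJ)/def2-SVP, 80.4 kcal/mol at ωB97M-V/def2-TZVP and 79.0 kcal/mol at M06-2X/def2-TZVP. As to the height, the blind forecast of 52.0 kcal/mol for the barrier in electronic energy above the minimum at the reactant end of the path at M06-2X/def2-TZVP//B3LYP-D3(BJ)/def2-SVP in the gas phase was 27.0 kcal/mol too low. The two ends of the path are separated by a reaction energy in electronic energy between the minima at the two ends of the path at M06-2X/def2-TZVP//B3LYP-D3(BJ)/def2-SVP in the gas phase that comes to 1.7 kcal/mol.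

What remains is how far each bond has come at the top. For this, the charges are IAO charges and the bond orders are of Wiberg's kind, in the IAO basis, at B3LYP-D3(BJ)/def2-SVP. In those terms, C3-C8 stands at 72% of its change in bond order at the transition state, and C3-C6 stands at 35% of its change in bond order. For the bond between the carbonyl carbons, C8-C6 stands at -16% of its change in bond order. Over all of them, the three forming and breaking bonds have made 30% of their change in bond order on average. Concerning where the saddle point lies on the path, the blind forecast that the transition state would be central does not hold: the saddle point is early.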